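`C[C:7](=[O:8])[CH:10]=[C:4]=[O:6].Brc1ccc([C:5]#[CH:2])cc1>>C[c:7]1[o:8][cH:2][c:5](-c2ccc(Br)cc2)[c:4](=[O:6])[cH:10]1`

`C[C:7](=[O:8])[CH:10]=[C:4]=[O:6].CC[C:5]#[CH:2]>>CC[c:5]1[c:4](=[O:6])[cH:10][c:7](C)[o:8][cH:2]1`

Each of the two reactions drawn here, read from left to right, is a [4+2] cycloaddition of an alpha-oxoketene with an alkyne to a 4H-pyran-4-one.

The 4-bromophenyl member and the ethyl member differ at one place: the group on C5 of the alkyne is a 4-bromophenyl ring in the first and an ethyl chain in the second. The partner on the left of both arrows is one and the same alpha-oxoketene. Its methyl group sits on C7, which carries the carbonyl oxygen O8; C7 is joined to the CH carbon C10, C10 is double-bonded to C4, and C4 is double-bonded to O6. The other partner is a terminal alkyne, with C5 triple-bonded to C2 and a hydrogen on C2. In both reactions two bonds form: O8-C2 joins the carbonyl oxygen to the hydrogen-bearing end of the alkyne, and C4-C5 joins the ketene carbon to the substituted end. As drawn, no bond breaks outright. C7-C10 rises to a double bond, while O8-C7 and C10-C4 each drop to a single bond, and C2-C5 ends up as a double bond. The changed group therefore sits directly on an atom that gains a bond. Each product is a six-membered ring holding one oxygen atom. Its ring runs O8, C2, C5, C4, C10, C7, with O6 as the ketone oxygen on C4 and the methyl group on C7.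

Which barrier is the lower is said only for gaps over 1.0 kcal/mol; each structure is the one optimised in the gas phase, and the solvent model is laid on it by a single point; for either member a barrier is the height above the separated molecules; the kind of energy and the level stay the same throughout: electronic energy, at B3LYP-D3(BJ)/def2-SVP.

In the gas phase, the 4-bromophenyl member has a barrier of 16.9 kcal/mol and the ethyl member one of 15.5 kcal/mol: the two lie 1.4 kcal/mol apart, and the ethyl member has the lower barrier.

For the 4-bromophenyl member the barrier in a conductor-like polarizable continuum model of acetonitrile is 20.1 kcal/mol, for the ethyl member it is 19.0 kcal/mol, a gap of 1.1 kcal/mol with the ethyl member as the lower.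

The change from the gas phase to the conductor-like model of acetonitrile moves the 4-bromophenyl member's barrier by +3.2 kcal/mol and the ethyl member's by +3.5 kcal/mol; taken as the ethyl member's barrier less the 4-bromophenyl member's, the gap is -1.4 kcal/mol in the gas phase and -1.1 kcal/mol in the conductor-like model of acetonitrile, a move of 0.3 kcal/mol.

Over 299 counted pairs, made of 216 reactions of this class, barriers move by 2.6 kcal/mol in the median, gaps by 0.4 kcal/mol, each taken without its sign; in eight of ten pairs the gap moves by 0.7 kcal/mol at most; 196 of the pairs have a gap that is called in the gas phase: in the conductor-like model of acetonitrile the order is kept in 170 of these, turned round in 2 and too close to call in 24; this pair is one of those counted.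

Where a further pair of the class comes in, take the gap in the gas phase as the estimate of the gap in the conductor-like model of acetonitrile, usually to within 0.7 kcal/mol; the barriers themselves move at least twice as far: 2.6 kcal/mol in the median against 0.4 kcal/mol; these numbers leave aside how near the continuum model comes to the truth.

For this pair the gap's move is 0.3 kcal/mol: within the 0.7 kcal/mol of eight in ten; the order of the two holds, with the ethyl member the lower in the gas phase as in the conductor-like model of acetonitrile.

How often such an estimate holds was counted on some computed cases of the class; for further cases it may hold less often.

Outside that comparison, on the same geometries, the more reliable ωB97M-V/def2-TZVP gives gas-phase barriers of 25.0 kcal/mol for the 4-bromophenyl member and 24.0 kcal/mol for the ethyl member.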